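Question: for the addition of `[CH2:7]=[N+:1]=[N-:6]` to `[CH2:9]=[CH:3]N(C)C` giving `CN(C)[C@@H]1CCN=N1`, describe how the reaction runs along its path, from the bonds that change to the height of the barrier.

Answer. Two bonds have to be made. C7-C9 forms between the methylene carbon of the diazo compound and the unsubstituted methylene end of the alkene. N6-C3 forms between the terminal nitrogen and the alkene carbon that carries the dimethylamino group. The labelled reaction is `[CH2:7]=[N+:1]=[N-:6].CN(C)[CH:3]=[CH2:9]>>CN(C)[C@H:3]1[N:6]=[N:1][CH2:7][CH2:9]1`. No bond is cut outright. C7-N1 drops to a single bond, and C9-C3 drops to a single bond as well. In the drawn product N1 and N6 are joined by a double bond, and the ring that results has five members: C3, N6, N1, C7 and C9. The same five atoms form the ring at the transition state.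

The drawn structures leave several things open. Where on the path does the transition state lie? How long are the two new bonds near the top of the climb, and how long near the product end? How high is the barrier?

Two conventions are needed to follow the path. On the bonding side, by bond order is meant the Wiberg bond order in the IAO basis, by charge the IAO charge. On the energy side, energies are given in electronic energy at B3LYP-D3(BJ)/def2-SVP in the gas phase, unless something else is named, and a barrier is counted from the complex of the two partners.

The place to begin looking is the pair of gaps that have to close, one between C7 and C9 and one between N6 and C3. In the calculation, 25% into the stretch of the path in which the bonds change, the electronic energy at B3LYP-D3(BJ)/def2-SVP in the gas phase stands at 20.7 kcal/mol above the complex of the two partners; C7-C9 is 2.25 Å long (bond order 0.29), N6-C3 is 2.54 Å long (0.18).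

Where is the top of the path? According to the computed path, the transition state lies at 31% of the stretch of the path in which the bonds change. As for its character, judged by how far the bond changes have come, the transition state is early. As for the form of the profile, the path has a single stage.

How do the two new bonds proceed from there? For the carbon-carbon bond, C7-C9 is half changed at 37% of the stretch of the path in which the bonds change. For the nitrogen-carbon bond, N6-C3 is half changed at 52% of that stretch.

Next, look at the product end of the stretch, where the five-membered ring of the drawn product is the thing to compare with. The two lengths and bond orders to read are again those of the ring-closing bonds, and the energy is counted from the same zero. At that end, 98% into the stretch of the path in which the bonds change, the electronic energy at B3LYP-D3(BJ)/def2-SVP in the gas phase stands at 17.6 kcal/mol below the complex of the two partners; C7-C9 is 1.54 Å long (bond order 0.99), N6-C3 is 1.67 Å long (0.83).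

What remains is the height of the climb itself. The optimised saddle point stands for a barrier of 21.3 kcal/mol in electronic energy above the complex of the two partners at B3LYP-D3(BJ)/def2-SVP in the gas phase. On the same geometry, the second level yields a barrier of 23.8 kcal/mol in electronic energy above the complex of the two partners at ωB97M-V/def2-TZVP//B3LYP-D3(BJ)/def2-SVP in the gas phase.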